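`C[Si:8](C)(C)[N:3]1CCC[C:6]1=[O:9]>>C[Si:8](C)(C)[O:9][C:6]1=[N:3]CCC1`

`C[Si:8](C)(C)[N:3]1CC[C@@H](C(F)F)[C:6]1=[O:9]>>C[Si:8](C)(C)[O:9][C:6]1=[N:3]CC[C@H]1C(F)F`

The two reactions drawn here belong to one class: read from left to right, each is a 1,3-shift of a silyl group from nitrogen to oxygen.

The hydrogen member and the difluoromethyl member share one reacting core: a five-membered lactam ring whose nitrogen N3 carries a trimethylsilyl group through silicon Si8, and whose carbonyl carbon C6 is bonded to N3 and doubly bonded to oxygen O9. In each reaction Si8-O9 forms and Si8-N3 breaks. Within the ring's amide unit, N3-C6 rises to a double bond and C6-O9 drops to a single bond. The three methyl groups stay on Si8 throughout. In the hydrogen member, three methylene carbons complete the ring between C6 and N3. The difluoromethyl member differs in one group: a difluoromethyl group replaces a hydrogen on the ring carbon bonded directly to C6. That carbon is a stereocentre and keeps all of its bonds, which places the group next to C6 and off the atoms Si8, N3, C6 and O9 themselves. Each product is a cyclic silyl imidate with the ring intact, the trimethylsilyl group on O9, and N3 bearing ring bonds alone. The difluoromethyl member's product keeps the group and its drawn configuration at the same ring carbon.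

The zero of both barriers is the reactant at its lowest located minimum; the energies in both media rest on the geometries optimised in the gas phase; a gap is called only where it is larger than 1.0 kcal/mol; the numbers compared are electronic energies at B3LYP-D3(BJ)/def2-SVP. In the gas phase the barrier is 27.6 kcal/mol for the hydrogen member and 29.0 kcal/mol for the difluoromethyl member; the hydrogen member's is the lower by 1.4 kcal/mol. In a conductor-like polarizable continuum model of acetonitrile the calculation gives 29.2 kcal/mol for the hydrogen member and 30.5 kcal/mol for the difluoromethyl member; the hydrogen member's is the lower by 1.3 kcal/mol. Going from the gas phase to the conductor-like model of acetonitrile, the barrier of the hydrogen member moves by +1.6 kcal/mol, that of the difluoromethyl member by +1.5 kcal/mol; taken as the difluoromethyl member's barrier less the hydrogen member's, the gap is +1.4 kcal/mol in the gas phase and +1.3 kcal/mol in the conductor-like model of acetonitrile, a move of 0.1 kcal/mol. With 244 pairs of 171 reactions of this class counted, by size, the median move is 0.8 kcal/mol for a barrier and 0.2 kcal/mol for a gap, and eight gaps of ten move by 0.5 kcal/mol or less; among the 162 pairs with a called gap in the gas phase the order is the same in the conductor-like model of acetonitrile for 152, the other way round for none and too close to call for 10; this pair is one of those counted. Should a further pair of this class come up, carry the gap over from the gas phase to the conductor-like model of acetonitrile unchanged and allow 0.5 kcal/mol, which covers eight cases of ten; a barrier by itself moves by 0.8 kcal/mol in the median, at least twice as far as a gap (0.2 kcal/mol); these numbers are on the change of medium alone, not on how true the continuum model is. The gap of this pair moves by 0.1 kcal/mol, which lies within the 0.5 kcal/mol that covers eight cases of ten; the pair's order holds: the hydrogen member has the lower barrier in the gas phase and in the conductor-like model of acetonitrile.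

How often such an estimate holds was counted on some computed cases of the class; for further cases it may hold less often.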